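The ring of atoms in which the bonds change, at the saddle point of this step, has five members, and the reaction as drawn labels each of them: `C/[N:8]=[N+:1](\C)[N-:2]C.C[C:4]#[C:9]C(F)(F)F>>C[N:8]1[N:1](C)[N:2](C)[C:9](C(F)(F)F)=[C:4]1C`.

The left-hand partner is an open chain of three nitrogen atoms, and each nitrogen atom carries one methyl group. N1 stands in the middle of the chain and bears a formal positive charge. N8 is joined to N1 by a double bond. N2 bears a formal negative charge and is joined to N1 by a single bond. The right-hand partner is an alkyne with the triple bond C4-C9, a methyl group on C4 and a trifluoromethyl group on C9.

The two ends of the chain, N8 and N2, are the atoms that meet the alkyne. The labels give the pairing: N8 goes with the methyl-bearing C4, and N2 goes with C9, the carbon atom that carries the trifluoromethyl group. N8-C4 forms at one end of the chain, and N2-C9 forms at the other, in the same step. No bond is drawn to break, and every atom of both partners is found in the one product.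

The drawn product is a five-membered ring of three adjacent nitrogen atoms and two adjacent carbon atoms. Going round it, one meets N8, N1, N2, C9 and C4, and C4 closes the ring back to N8. N8-N1 drops to a single bond there. C4-C9 is a double bond in the ring. The three methyl groups stay on their nitrogen atoms, and each nitrogen atom now has three single bonds and no formal charge.

What the drawings leave open is the height of the barrier of this step.

Energies are electronic, at B3LYP-D3(BJ)/def2-SVP; the barrier is counted from the complex of the two partners; each number in a solvent rests on single points at the gas-phase geometries and is set against the gas phase; 0.5 kcal/mol or less counts as about the same.

For this step the calculation finds a barrier of 15.6 kcal/mol in the gas phase.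

The conductor-like model lowers the barrier by 1.7 kcal/mol in acetonitrile and lowers it by 0.8 kcal/mol in toluene.

SMD lowers the barrier by 1.9 kcal/mol in acetonitrile and lowers it by 0.9 kcal/mol in toluene.

For each solvent the two continuum models, the conductor-like one and SMD, give barriers within 0.5 kcal/mol of each other.

By charge is meant the IAO charge.

The labelled atoms are the nitrogen atoms N8, N1 and N2 of the chain and the alkyne carbon atoms C4 and C9; at them N8-C4 and N2-C9 form, N8-N1 drops to a single bond, and C4-C9, a triple bond in the alkyne, becomes the double bond of the ring.

The labelled atoms bear 0.31 e less charge, whatever its sign, at the transition state than at the reactant end of the path.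

Take 100 steps computed alike whose labelled atoms bear over 0.10 e less charge, signs aside, at the transition state: acetonitrile in the conductor-like model lowers the barrier in 31 of them, leaves it about the same in 37 and raises it in 32; this step is among the 31 with the lower barrier; in SMD acetonitrile lowers this step's barrier.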